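`C[C@@H:6]1[CH2:7][C:9](CC#N)=[N:1]1>>C/[CH:6]=[N:1]/[C:9](CC#N)=[CH2:7]`

`C[C@@H:6]1[CH2:7][C:9](c2cccnc2)=[N:1]1>>C/[CH:6]=[N:1]/[C:9](c1cccnc1)=[CH2:7]`

One class holds both reactions shown: taken from left to right as drawn, either one is a four-electron ring opening of a 1-azetine.

One swap separates the two drawings: the group on C9 is a cyanomethyl group in the cyanomethyl member and a 3-pyridyl ring in the 3-pyridyl member. Left-hand side, both members: a four-membered ring of N1, C6, C7 and C9, with a double bond at C9-N1 and a methyl group on the stereocentre C6. Right-hand side, both members: an open chain running C6, N1, C9, C7, with C7 as a methylene end. The bond changes are the same in both. C7-C6 breaks, and the ring is gone with it. N1-C6 rises to a double bond. C7-C9 rises to a double bond. C9-N1 drops to a single bond. The stereocentre at C6 is gone too: on the right-hand side C6 carries the methyl group and one hydrogen. The swapped group sits directly on C9 on both sides, and C9 is an atom whose bonds change. In the cyanomethyl member a methylene carbon is attached to C9, and the cyano group stands one atom beyond it. In the 3-pyridyl member a ring carbon is attached to C9, and the ring nitrogen stands two bonds from that carbon.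

A difference of 1.0 kcal/mol or less is too close to call; above that, the lower reaction energy is the more negative or less positive one; the four reaction energies are electronic energies, computed at B3LYP-D3(BJ)/def2-SVP; one definition serves both members: right-hand side less left-hand side, taken between the reactant and the product, each at its lowest located minimum; structures are not part of the comparison: reactants and products are the gas-phase ones in both media.

The cyanomethyl member has a reaction energy of -7.5 kcal/mol in the gas phase, the 3-pyridyl member one of -4.8 kcal/mol: the cyanomethyl member is lower in reaction energy by 2.7 kcal/mol.

The cyanomethyl member's reaction energy in a conductor-like polarizable continuum model of toluene amounts to -7.0 kcal/mol, the 3-pyridyl member's to -4.5 kcal/mol, so that the cyanomethyl member lies 2.5 kcal/mol lower.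

Run the 3-pyridyl member's reaction forwards and the cyanomethyl member's backwards, on paper: the energy of that exchange is the 3-pyridyl member's reaction energy less the cyanomethyl member's.

On going from the gas phase to the conductor-like model of toluene the reaction energy of the cyanomethyl member shifts by +0.5 kcal/mol, the one of the 3-pyridyl member by +0.3 kcal/mol; the difference was +2.7 kcal/mol and becomes +2.5 kcal/mol: a change of 0.2 kcal/mol.

From 264 reactions of this class 313 pairs were formed and counted: one reaction energy shifts by 0.5 kcal/mol and a pair's difference by 0.2 kcal/mol (median sizes); in eight pairs out of ten the difference changes by 0.5 kcal/mol at most; a lower member can be named in the gas phase in 232 pairs: in the conductor-like model of toluene the same member is lower in 225, the other in none, and the call is too close in 7; that count includes this pair.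

Given a further pair from this class, no correction is applied: the difference in the gas phase is taken over in the conductor-like model of toluene, and eight times out of ten that misses by 0.5 kcal/mol or less; the lower member stays the lower in 225 of 232 pairs that can be ranked; one reaction energy alone shifts by 0.5 kcal/mol in the median, at least double the 0.2 kcal/mol of a difference; the 0.5 kcal/mol reflects how the differences scatter, not how accurate the continuum model is.

Carried over unchanged, this pair's difference would be off by 0.2 kcal/mol, within the 0.5 kcal/mol allowed; and the cyanomethyl member keeps the lower reaction energy from the gas phase to the conductor-like model of toluene.

How often such an estimate holds was counted on some computed cases of the class; for further cases it may hold less often.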